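In `O=[N+]([O-])/[C:6](=[CH:5]\CCC[CH:2]=[CH2:7])[CH:3]=[CH2:4]` a nitro group sits on C6, which is double-bonded to C5 and also carries the vinyl group made of C3 and C4. C5 carries a chain of three methylene groups that ends at C2, and C2 is double-bonded to the terminal methylene C7. What do these groups do in the step? The step as drawn is `O=[N+]([O-])/[C:6](=[CH:5]\CCC[CH:2]=[CH2:7])[CH:3]=[CH2:4]>>O=[N+]([O-])[C:6]1=[CH:3][CH2:4][CH2:7][C@@H:2]2CCC[C@@H:5]21`.

As drawn, from left to right, this step is an intramolecular Diels-Alder reaction.

Two bonds form, C5-C2 and C4-C7. C6-C3 rises to a double bond, while C5-C6, C3-C4 and C2-C7 each drop to a single bond. The nitro group stays on C6. The product `O=[N+]([O-])C1=CCC[C@@H]2CCC[C@H]12` has a six-membered ring fused to a five-membered ring. The saddle point between the two ends has a cis ring fusion.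

What might one anticipate from these structures? The forecaster reasoned that the nitro group should pull the barrier down. The forecaster argued that an electron-poor diene should pair helpfully with an alkyl-substituted alkene. It thought that the tether should bring the two reacting ends together. The forecaster reasoned that turning two pi bonds into two sigma bonds should release much energy. It expected the new alkene conjugated with the nitro group to favour the product.

How high is the climb? The level is ωB97M-V/def2-TZVP//B3LYP-D3(BJ)/def2-SVP in the gas phase, the energies are given in electronic energy and a barrier is counted from the reactant at its lowest located minimum, unless something else is named. The calculation finds a 23.4 kcal/mol barrier at ωB97M-V/def2-TZVP//B3LYP-D3(BJ)/def2-SVP in the gas phase, in electronic energy, above the reactant at its lowest located minimum. As for the height of the saddle point, the blind forecast of 22.0 kcal/mol for the barrier in electronic energy above the reactant at its lowest located minimum at ωB97M-V/def2-TZVP//B3LYP-D3(BJ)/def2-SVP in the gas phase lies 1.4 kcal/mol under the calculated value and counts as a hit.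

Which number does each kind of energy give for this one saddle point? Next along the ladder stands a 24.2 kcal/mol barrier at ωB97M-V/def2-TZVP//B3LYP-D3(BJ)/def2-SVP in the gas phase, in electronic energy with zero-point energy, above the reactant at its lowest located minimum. Then comes a 22.8 kcal/mol barrier at ωB97M-V/def2-TZVP//B3LYP-D3(BJ)/def2-SVP in the gas phase, in enthalpy, above the reactant at its lowest located minimum. The first free energy is a 27.2 kcal/mol barrier at ωB97M-V/def2-TZVP//B3LYP-D3(BJ)/def2-SVP in the gas phase, in free energy (harmonic, 1 atm), above the reactant at its lowest located minimum. The low modes, treated apart, give a 26.2 kcal/mol barrier at ωB97M-V/def2-TZVP//B3LYP-D3(BJ)/def2-SVP in the gas phase, in free energy (low modes after Grimme, 1 atm), above the reactant at its lowest located minimum.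

A free energy for dissolved species is counted at a standard state, the fixed concentration to which every species is referred. On the molar standard state the harmonic treatment has a 27.2 kcal/mol barrier at ωB97M-V/def2-TZVP//B3LYP-D3(BJ)/def2-SVP in the gas phase, in free energy (harmonic, 1 M), above the reactant at its lowest located minimum. The low-mode treatment there arrives at a 26.2 kcal/mol barrier at ωB97M-V/def2-TZVP//B3LYP-D3(BJ)/def2-SVP in the gas phase, in free energy (low modes after Grimme, 1 M), above the reactant at its lowest located minimum.

What happens when the geometries stay and the level changes? Keeping the structures of the saddle point and of the minima on both sides as B3LYP-D3(BJ)/def2-SVP gave them, the barrier in electronic energy above the reactant at its lowest located minimum in the gas phase is 18.0 kcal/mol at B3LYP-D3(BJ)/def2-SVP, 23.6 kcal/mol at B3LYP/6-31G(d), 15.8 kcal/mol at PBE0-D3(BJ)/def2-SVP, 24.5 kcal/mol at ωB97X-D/def2-TZVP and 23.4 kcal/mol at ωB97M-V/def2-TZVP. Starting from the level of the geometries, in electronic energy in the gas phase, the change from B3LYP-D3(BJ)/def2-SVP to B3LYP/6-31G(d)//B3LYP-D3(BJ)/def2-SVP raises the barrier, counted from the reactant at its lowest located minimum, by 5.6 kcal/mol. Likewise, in electronic energy in the gas phase, the change from B3LYP-D3(BJ)/def2-SVP to ωB97X-D/def2-TZVP//B3LYP-D3(BJ)/def2-SVP raises the barrier, counted from the reactant at its lowest located minimum, by 6.5 kcal/mol. In the third comparison, in electronic energy in the gas phase, the change from B3LYP-D3(BJ)/def2-SVP to PBE0-D3(BJ)/def2-SVP//B3LYP-D3(BJ)/def2-SVP lowers the barrier, counted from the reactant at its lowest located minimum, by 2.2 kcal/mol.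

Where does the step lead? The step shows a -36.1 kcal/mol reaction energy at ωB97M-V/def2-TZVP//B3LYP-D3(BJ)/def2-SVP in the gas phase, in electronic energy, between the minima at the two ends of the path. The calculation adds a -32.8 kcal/mol reaction energy at B3LYP-D3(BJ)/def2-SVP in the gas phase, in electronic energy, between the minima at the two ends of the path. The path closes with a -44.5 kcal/mol reaction energy at ωB97M-V/def2-TZVP//B3LYP-D3(BJ)/def2-SVP in the gas phase, in electronic energy, between the reactant and the product, each at its lowest located minimum. The blind forecast of -38.0 kcal/mol for the reaction energy in electronic energy between the reactant and the product, each at its lowest located minimum at ωB97M-V/def2-TZVP//B3LYP-D3(BJ)/def2-SVP in the gas phase lies 6.5 kcal/mol over the calculated value.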